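Which bonds have to be made, and which have to change, when two ketenes combine as in `C[CH:9]=[C:6]=O.FC=[C:2]=[O:3]>>C[C@@H:9]1[C:6](=O)[O:3]/[C:2]1=C\F`, and how large is the barrier?

As drawn, from left to right, this step is a [2+2] cycloaddition of two ketenes to a 4-alkylidene beta-lactone (the diketene type).

Two bonds have to be made, C9-C2 and C6-O3. Two double bonds stay in place as links between their atoms: C9-C6 drops to a single bond, and C2-O3 drops to a single bond. No atom leaves either molecule, and no bond breaks.

Take the partners one at a time. The left-hand molecule is methylketene, a row of three atoms, C9, C6 and an oxygen, joined by two double bonds. C9 is the end carbon, and it bears a methyl group and one hydrogen. C6 is the middle carbon, and it bears nothing beyond C9 and the oxygen. That oxygen carries no label, and its double bond to C6 stands unchanged on both sides of the arrow.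

The right-hand molecule is fluoroketene, a row of the same kind. An unlabelled carbon bearing fluorine and one hydrogen is double-bonded to C2, and C2 is double-bonded to O3. Here C2 is the middle carbon and O3 is the end atom of the row. The double bond from C2 to the fluorine-bearing carbon also stands unchanged on both sides of the arrow.

Now pair the atoms. The end carbon C9 of methylketene meets the middle carbon C2 of fluoroketene, and the middle carbon C6 of methylketene meets the oxygen O3 of fluoroketene.

What is new in the product is a four-membered ring of C9, C6, O3 and C2. C9 now bears the methyl group and one hydrogen as a drawn stereocentre, C6 is a ring carbonyl carbon, O3 is the ring oxygen, and C2 bears the exocyclic double bond to the fluorine-bearing carbon.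

Both barriers count from the separated molecules, at B3LYP-D3(BJ)/def2-SVP, with geometries and harmonic frequencies of that level, as ideal gases at 298.15 K and 1 atm each; in this class two molecules meet at the saddle point.

From electronic to Gibbs free energy a barrier adds three changes: zero-point energy, thermal enthalpy, and entropy times minus the temperature.

The barrier goes from 7.8 kcal/mol in electronic energy to 22.6 kcal/mol in free energy: by +14.8 kcal/mol.

Two molecules become one unit at the saddle point, so free motion turns into vibration: the entropy term alone comes to +13.7 kcal/mol.

272 reactions of the class are counted: their median correction is +14.0 kcal/mol, and four of five run from +13.1 kcal/mol to +14.9 kcal/mol; here it lies inside that range.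

For a further reaction of the class: its electronic barrier plus 14.0 kcal/mol, margin 0.9 kcal/mol: enough in at least four of five counted reactions.

For this reaction the sum is 21.8 kcal/mol, the computed barrier 22.6 kcal/mol: a gap of 0.8 kcal/mol, inside the margin.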